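Let us put two reactions on the board, the first reaction as `C[O:2][C@:8]1(C)O[O:7][C:3]1(C)C>>C[O:2][C:3](C)(C)[C:8]1(C)O[O:7]1` and the second reaction as `O[C@@H:13]1C[N:11]=[CH:6][O:12][CH2:9]1>>O[C@:13]1([CH3:9])C[N:11]1[CH:6]=[O:12]`. Between the four-membered peroxide ring that passes its methoxy group from one carbon to the other and the six-membered ring that opens and ends as a three-membered ring with a formyl group on its nitrogen, which has the higher barrier in electronic energy, and how close do the two stand in free energy?

We begin with the first reaction. Its starting structure is a four-membered ring of two carbons and two adjacent oxygens: C8, C3, O7 and an unlabelled oxygen, the partner of O7 in the oxygen-oxygen bond. C8 carries a methyl group, the unlabelled ring oxygen and the methoxy group, whose oxygen is O2. C3 carries two methyl groups and O7. The two ring carbons are joined directly to each other. Every hydrogen of this structure sits on a methyl group.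

Now we go through the changes. C8-O2 breaks and C3-O2 forms, so the methoxy group moves from C8 to C3. C3-O7 breaks and C8-O7 forms, so O7 moves the other way. That makes two bonds that form and two that break. O2 keeps its methyl group throughout, and O7 keeps the unlabelled oxygen as its partner. The four atoms C8, O7, C3 and O2 make up the ring of four atoms at the transition state. What stands at the end that was absent at the start is a three-membered ring of C8, O7 and the unlabelled oxygen. Attached to C8 is now C3, a carbon bearing the methoxy group and its two methyl groups.

Next comes the second reaction. Its starting structure is a six-membered ring; going round it we meet C13, an unlabelled methylene carbon, N11, C6, O12 and C9. N11 and C6 share a carbon-nitrogen double bond, C6 bears a hydrogen, and O12 links C6 to the methylene carbon C9. C13 carries the hydroxyl group and H13. The hydrogens here sit in several places: on the hydroxyl oxygen, on C13, on C6 and on the two methylene carbons of the ring.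

Here too two bonds form and two break. C13-H13 breaks and C9-H13 forms, so H13 moves from C13 to its neighbour C9, which ends as a methyl group on C13. C9-O12 breaks, and the six-membered ring opens there. C13-N11 forms, and this closes a three-membered ring of C13, N11 and the unlabelled methylene carbon. At C6 the double bond changes partner: C6-N11 drops to a single bond and O12-C6 rises to a double bond. The six atoms C13, H13, C9, O12, C6 and N11 make up the ring of six atoms at the transition state. What is new at the end is that three-membered ring, a formyl group on N11 and a methyl group on C13, which still holds its hydroxyl group.

Reading the two drawings against each other, we find common ground. Each starts from a ring and ends with a three-membered ring. In each, something passes between two neighbouring carbons whose shared bond stays in place. The differences are on the board as well. The first reaction has oxygens as its sole atoms besides carbon and hydrogen, and the second has nitrogen beside oxygen. The second reaction has a double bond on each side of the arrow, a carbon-nitrogen one at the start and a carbon-oxygen one at the end, while the first reaction shows single bonds throughout. What passes between the neighbouring carbons in the first reaction is a pair of oxygens. The atom that passes in the second reaction is H13.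

Side by side on the board, one or more of the bonds that form or break in the second reaction end at a hydrogen atom, in the first reaction none does; both start from one molecule and end as one; the two are paired because their electronic barriers lie within 5.0 kcal/mol, their heavy atoms within three, they share no molecule and are not of one class.

The level is ωB97M-V/def2-TZVP on geometries from B3LYP-D3(BJ)/def2-SVP in the gas phase throughout; each barrier is counted from the minimum at the reactant end of the path. A frequency calculation at B3LYP-D3(BJ)/def2-SVP gives the zero-point and thermal terms; the temperature is 298.15 K.

From electronic energy to free energy, the first reaction's barrier in kcal/mol reads 69.5 (electronic energy), 66.5 (zero-point energy added), 67.0 (enthalpy), 66.0 (free energy, harmonic, 1 atm), 66.0 (free energy, low modes after Grimme, 1 M). The barrier of the second reaction, kind by kind, in kcal/mol: 70.8 (electronic energy), 65.5 (with zero-point energy), 65.7 (enthalpy), 65.3 (free energy, harmonic, 1 atm), 65.2 (free energy, low modes after Grimme, 1 M).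

From 1 atm to 1 M neither free-energy barrier moves: in each reaction one species becomes one saddle point. What is left of the last step once the standard state is set aside, 0.0 in the first reaction and -0.1 kcal/mol in the second, is the low modes' treatment after Grimme.

In electronic energy the second reaction's barrier is the higher by 1.3 kcal/mol; in free energy (low modes after Grimme, 1 M) the two lie within 1.0 kcal/mol of each other: the gap has closed to within that mark. Zero-point energy changes the first reaction's barrier less the second's by +2.3, the step to enthalpy by +0.3, the step to free energy by -0.6 and the last step by +0.1 kcal/mol: +2.1 kcal/mol in all, from -1.3 kcal/mol in electronic energy to +0.8 kcal/mol in free energy (low modes after Grimme, 1 M); a plus raises the first reaction's barrier against the second's. Of the four steps zero-point energy moves the gap most; among pairs of this kind (a hydrogen at the changing bonds in one reaction alone; both from one molecule to one) chosen as this one is, computed alike, in which one step leads at all, it is that step in 74 of every 100; the parts of zero-point energy and of the step to free energy have opposite signs. Adding zero-point energy moves the second reaction's barrier by -5.3 and the first reaction's by -3.0 kcal/mol: the second reaction's step is the lower.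

Back on the drawing of the second reaction, C13-H13 is the bond that breaks at the ring carbon carrying the hydroxyl group, next to C9 in the six-membered ring. Before anything changes the first reaction has twelve bonds to hydrogen as drawn, the second seven. Above 2,500 cm-1 the first reaction has twelve modes in the reactant and twelve at the saddle point, the second seven and six; in both the first count equals the number of bonds to hydrogen atoms; the second reaction has one such mode fewer at its saddle point and one bond to hydrogen that breaks, C13-H13; the first reaction has none fewer and none that breaks. Of the two zero-point steps the modes above 2,500 cm-1 give +0.1 in the first reaction and -4.4 kcal/mol in the second, the lower in the second reaction; all other modes together give -3.1 in the first and -0.9 kcal/mol in the second. As in 79 of 100 pairs of this kind, the reaction with a hydrogen among the atoms whose bonds form or break has the lower zero-point step; this share is counted over all pairs of the kind, and asks only which zero-point step is the lower. In the second reaction one stretch of a bond to hydrogen, a mode above 2,500 cm-1, is there in the reactant and not at the saddle point: that of the bond that breaks; its zero-point energy comes off the barrier; all other modes together close again 2.2 kcal/mol of the gap of 4.5 kcal/mol that the modes above 2,500 cm-1 put between the two zero-point steps.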